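Which bonds have to be made here, and which broken, when you read `C[c:3]1[cH:4][cH:2]c(=O)o[cH:6]1.C[C:8]#[C:9]Br>>C[C:3]1=[CH:4][C@@H:2]2C(=O)O[C@H:6]1[C:8](C)=[C:9]2Br`? As drawn, from left to right, this step is a Diels-Alder reaction of a 2-pyrone with an alkyne.

Take the left side. You have `C[c:3]1[cH:4][cH:2]c(=O)o[cH:6]1`, a six-membered ring of five carbons and one oxygen, with a carbonyl carbon bonded to the ring oxygen and a methyl group on C3. Its partner is `C[C:8]#[C:9]Br`, with a methyl group on C8 and a bromine on C9. On the right stands one molecule, `C[C:3]1=[CH:4][C@@H:2]2C(=O)O[C@H:6]1[C:8](C)=[C:9]2Br`, a bridged bicyclic lactone. Two bonds are new: C2-C9 and C6-C8. And what is gone? As drawn, no bond breaks outright, and no atom leaves its partner. C8-C9, a triple bond on the left, is a double bond on the right. In the ring, C2-C4 and C3-C6 drop to single bonds, and C4-C3 rises to a double bond. What sits at the reacting atoms? C2 carries a hydrogen and the carbonyl carbon, while C6 carries a hydrogen and the ring oxygen. The new bonds join C2 to the bromine-bearing carbon and C6 to the methyl-bearing one. Both C2 and C6 are bridgeheads in the product, each drawn with a defined configuration, and three bridges of two atoms run between them.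

One set of geometries, optimised at B3LYP-D3(BJ)/def2-SVP, serves both levels; each reaction energy is taken between the separate, relaxed molecules of the two sides; the comparison is of electronic energies in the gas phase. For this step the calculation gives a reaction energy of -43.3 kcal/mol at B3LYP-D3(BJ)/def2-SVP and of -37.5 kcal/mol at B3LYP-D3(BJ)/def2-TZVP, a shift of +5.8 kcal/mol. Among the 389 steps counted for this class, the same change of level shifts the reaction energy by +7.0 kcal/mol in the median, by +6.3 kcal/mol to +8.0 kcal/mol in eight of ten; this step, one of those counted, lies under that span. For a further step of this class, its reaction energy at B3LYP-D3(BJ)/def2-SVP plus 7.0 kcal/mol stands for the one at B3LYP-D3(BJ)/def2-TZVP; the margin is 1.0 kcal/mol, that span's farthest reach from its median; the margin tells how well the one level can stand in for the other in this class, not how accurate either is. This step by the rule: -43.3 kcal/mol plus 7.0 kcal/mol comes to -36.3 kcal/mol, against -37.5 kcal/mol at B3LYP-D3(BJ)/def2-TZVP, a gap of 1.2 kcal/mol, outside the margin. B3LYP-D3(BJ)/def2-TZVP puts this step's reaction energy too high: on the same geometries ωB97M-V/def2-TZVP gives -45.9 kcal/mol.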